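`Br[C:7]#[CH:9].C[B:6](Cl)[Cl:3]`

C7 carries the bromine. C9 carries a hydrogen. A triple bond joins the two carbons. Boron B6 holds a methyl group and two chlorines, and Cl3 is one of those chlorines. I write the step out: `Br[C:7]#[CH:9].C[B:6](Cl)[Cl:3]>>C[B:6](Cl)/[CH:9]=[C:7](/Br)[Cl:3]`.

Now I read the right side. C9 holds B6. C7 holds Cl3 as well as its bromine. So two bonds form, C9-B6 and C7-Cl3, and B6-Cl3 breaks. C9-C7 is drawn triple on the left and double on the right. The methyl group and the other chlorine stay on B6. The step drawn here, read from left to right, is a haloboration of an alkyne, boron and the halogen adding to one side over four centres.

Next I fix the structures. The saddle point and the minima on both sides were optimised at B3LYP-D3(BJ)/def2-SVP. Single points at M06-2X/def2-TZVP and ωB97M-V/def2-TZVP were then taken on those structures. Three questions stand open. How high is the barrier at each level? What is the reaction energy at each level? How far does each single-point barrier lie from the barrier at the level of the optimisation?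

I need a convention before any energy. Unless the sentence names something else, read every energy as electronic energy at B3LYP-D3(BJ)/def2-SVP in the gas phase and every barrier as measured from the separated molecules. I begin with the level of the optimisation, and the calculation gives a barrier of 14.8 kcal/mol above the separated molecules, in electronic energy at B3LYP-D3(BJ)/def2-SVP in the gas phase. Next comes a barrier of 21.8 kcal/mol above the separated molecules, in electronic energy at M06-2X/def2-TZVP//B3LYP-D3(BJ)/def2-SVP in the gas phase. Then I reach a barrier of 19.3 kcal/mol above the separated molecules, in electronic energy at ωB97M-V/def2-TZVP//B3LYP-D3(BJ)/def2-SVP in the gas phase.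

Now I set the right side against the left, in the same order. The step comes out with a -24.4 kcal/mol reaction energy between the separate, relaxed molecules of the two sides, in electronic energy at B3LYP-D3(BJ)/def2-SVP in the gas phase. Next stands a -19.3 kcal/mol reaction energy between the separate, relaxed molecules of the two sides, in electronic energy at M06-2X/def2-TZVP//B3LYP-D3(BJ)/def2-SVP in the gas phase. Then I note a -20.8 kcal/mol reaction energy between the separate, relaxed molecules of the two sides, in electronic energy at ωB97M-V/def2-TZVP//B3LYP-D3(BJ)/def2-SVP in the gas phase.

That leaves the third question, and I keep the same order of levels. With B3LYP-D3(BJ)/def2-SVP as the reference, M06-2X/def2-TZVP//B3LYP-D3(BJ)/def2-SVP gives a barrier, counted from the separated molecules, that is 7.0 kcal/mol higher, in electronic energy in the gas phase. I hold the reference fixed for the remaining level. With B3LYP-D3(BJ)/def2-SVP as the reference, ωB97M-V/def2-TZVP//B3LYP-D3(BJ)/def2-SVP gives a barrier, counted from the separated molecules, that is 4.5 kcal/mol higher, in electronic energy in the gas phase.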